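Notes to self on this step. The forecaster had the structures, the bonds that change, the level and the medium in view, and it saw no number of the calculation. The step as drawn: `CCOc1cc[c:10]([O:9][CH2:2]/[CH:5]=[CH:1]/C)[cH:3][cH:8]1>>CCOC1=[CH:8][C@H:3]([C@H:1](C)[CH:5]=[CH2:2])[C:10](=[O:9])C=C1`. As drawn, from left to right, this step is a Claisen-type [3,3]-sigmatropic rearrangement of an allyl vinyl or allyl aryl ether, sulfide or amine.

Reading the left side: O9 links ring carbon C10 to C2, the methylene carbon of a four-carbon chain. C2 is bonded to C5, C5 is double-bonded to C1, and C1 bears a methyl group. C3 is the ring carbon beside C10, C8 is the ring carbon beside C3, and an ethoxy group sits on the ring para to O9. Reading the right side: C3 is now a saturated ring carbon carrying one hydrogen and C1, C1 carries the methyl group and a vinyl group made of C5 and C2, and C10 is a carbonyl carbon. So O9-C2 breaks and C3-C1 forms. C10-O9 and C2-C5 each rise to a double bond, while C5-C1, C3-C10 and C3-C8 each drop to a single bond.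

Now the forecast. The forecaster reasoned that losing the benzene ring would raise the cost over an aliphatic allyl vinyl ether. The forecaster assumed that the boat would pay an extra penalty from eclipsing and poorer overlap. The ethoxy group was thought to lower the barrier slightly as a donor. The methyl on C1 should add a little back at the forming bond. The forecaster judged that these terms would balance into one figure for the barrier.

For the geometry, the forecaster pictured a transition state of dissociative character. The breaking bond was expected to stretch well beyond a normal single bond, and the forming bond was expected to remain long. The forecaster concluded that breaking and forming would be about equally far on, and that the saddle point would sit centrally on the path.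

Now the calculation. In the optimised saddle point, six of the seven labelled atoms form a ring lying roughly as in the boat form of cyclohexane, and a bond that changes lies outside that ring.

The forming bond comes out as C3-C1 measuring 1.57 Å at the product end of the path, and the saddle point has C3-C1 measuring 2.33 Å at the transition state. The forecast of 2.25 Å for C3-C1 proved 0.08 Å too short, which counts as a hit. The carbon-oxygen bond starts as O9-C2 measuring 1.42 Å at the reactant end of the path, and the saddle point shows O9-C2 measuring 2.35 Å at the transition state. On that stretched bond, the forecast of 1.95 Å for O9-C2 proved 0.40 Å too short.

How far has each bond come? The charges are IAO charges and the bond orders are of Wiberg's kind, in the IAO basis, at B3LYP-D3(BJ)/def2-SVP. The saddle point carries C3-C1 with a bond order of 0.32 at the transition state and O9-C2 with a bond order of 0.18. Along the chain there is C2-C5 with a bond order of 1.61 and C5-C1 with a bond order of 1.35. Around the old benzene ring the optimised structure has C10-O9 with a bond order of 1.52, C3-C10 with a bond order of 1.16 and C3-C8 with a bond order of 1.29.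

As progress, C3-C1 stands at 34% of its change in bond order, and O9-C2 stands at 82% of its change in bond order. Breaking is thus ahead of forming, contrary to the forecast that the two would be about equally far on. Averaged over the pair, the two forming and breaking bonds have made 58% of their change in bond order on average. The blind forecast that the transition state would be central holds: the saddle point is central. Comparing the two bonds, at the transition state, O9-C2 is further along than C3-C1. In the sequence along the reaction coordinate, along the path O9-C2 changes before C3-C1. As for its overall form, the path runs in one stage.

Charges next, each atom beside its own starting value. O9 carries a charge of -0.34 e on O9 at the reactant end of the path, against a charge of -0.47 e on O9 at the transition state. C2 has a charge of -0.04 e on C2 at the reactant end of the path, against a charge of -0.19 e on C2 at the transition state. Over on the forming bond, C3 has a charge of -0.19 e on C3 at the reactant end of the path, against a charge of -0.16 e on C3 at the transition state. C1 has a charge of -0.12 e on C1 at the reactant end of the path, against a charge of -0.06 e on C1 at the transition state.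

On to the energies, where here the level is ωB97M-V/def2-TZVP//B3LYP-D3(BJ)/def2-SVP in the gas phase, energies are told in electronic energy with zero-point energy and a barrier is measured from the reactant at its lowest located minimum, save where something else is named. Between the two ends of the step stands a reaction energy that comes to 7.3 kcal/mol in electronic energy with zero-point energy between the reactant and the product, each at its lowest located minimum at ωB97M-V/def2-TZVP//B3LYP-D3(BJ)/def2-SVP in the gas phase.

Does the medium change the climb? The barrier, counted from the reactant at its lowest located minimum, falls by 2.8 kcal/mol on the way from the gas phase into a conductor-like polarizable continuum model of acetonitrile, at B3LYP-D3(BJ)/def2-SVP, in electronic energy. In the second case, the barrier, counted from the reactant at its lowest located minimum, moves by 0.4 kcal/mol on the way from the gas phase into the SMD (solvation model based on density) continuum model of toluene, at B3LYP-D3(BJ)/def2-SVP, in electronic energy: the two values count as about the same.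

And how high is the climb itself? In the calculation, the barrier in electronic energy with zero-point energy above the reactant at its lowest located minimum in the gas phase, always with the saddle point and the minima on both sides as optimised at B3LYP-D3(BJ)/def2-SVP, comes to 33.5 kcal/mol at B3LYP-D3(BJ)/def2-SVP, 31.4 kcal/mol at B3LYP-D3(BJ)/def2-TZVP, 36.3 kcal/mol at PBE0-D3(BJ)/def2-TZVP, 40.3 kcal/mol at ωB97X-D/def2-TZVP and 41.2 kcal/mol at ωB97M-V/def2-TZVP. The blind forecast of 36.0 kcal/mol for the barrier in electronic energy with zero-point energy above the reactant at its lowest located minimum at ωB97M-V/def2-TZVP//B3LYP-D3(BJ)/def2-SVP in the gas phase proved 5.2 kcal/mol too low.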